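How far along its path does the saddle point of this step lie, and does the step go with its class?

Let us begin at the reactant end of the path, before any bond has started to change. Two partners stand there, `COc1ccc([C:8]#[N+:2][S-:3])cc1` and `C[C:1]#[C:9]Br`, and the whole reaction is drawn as `COc1ccc([C:8]#[N+:2][S-:3])cc1.C[C:1]#[C:9]Br>>COc1ccc(-[c:8]2[n:2][s:3][c:9](Br)[c:1]2C)cc1`. The step drawn here, read from left to right, is a 1,3-dipolar cycloaddition of a nitrile sulfide to an alkyne.

Take the nitrile sulfide partner atom by atom. Its reacting chain runs C8, N2, S3. C8 is joined to N2 by a triple bond, N2 carries the formal positive charge, and S3, at the end of the chain, carries the formal negative charge. C8 also bears a benzene ring, and that ring has a methoxy group at the position opposite C8. N2 and S3 bear no other group, so the only substituent on this chain sits on its carbon end.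

Now the alkyne partner. Its triple bond is C1-C9. A methyl group sits on C1 and a bromine atom sits on C9, so each of the two alkyne carbons bears one group, and the two groups differ.

Next come the bonds. Two bonds form in this step: C8-C1 is a new bond between the carbon bearing the benzene ring and the carbon bearing the methyl group, and S3-C9 is a new bond between the sulfur and the carbon bearing the bromine. No bond breaks: every atom joined to a neighbour on the left is still joined to it on the right. C8-N2 and C1-C9 are drawn as triple bonds on the left, and the bond order of each goes down on the way to the product.

The product is `COc1ccc(-[c:8]2[n:2][s:3][c:9](Br)[c:1]2C)cc1`, and it contains a five-membered ring of three carbons, one nitrogen and one sulfur. Going round that ring, the atoms stand in the order C8, N2, S3, C9, C1, and back to C8. The benzene ring with its methoxy group stays on C8, the methyl group stays on C1, and the bromine stays on C9. N2 and S3 carry no substituent, and the formal charges of the left side are gone from the drawn product.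

At B3LYP-D3(BJ)/def2-SVP in the gas phase: electronic energies, counted from the complex of the two partners; a bond's progress is the share made of its change in Wiberg bond order between the path's two ends. The step has a barrier of 18.0 kcal/mol and a reaction energy of -71.8 kcal/mol. The saddle point has C8-C1 at 2.43 Å (bond order 0.19) and S3-C9 at 2.62 Å (bond order 0.25). The 205 steps of its class, computed alike, have a median of 18% for how far the two forming bonds have come at the saddle point, and eight of ten lie between 16% and 20%; here it is 18% on the mean: this step lies inside that span. Up to a reaction energy of -75.4 kcal/mol, their median, these steps make up the more downhill half, with saddle points at a median of 17%; the other half at 19%: in this class the bonds have come less far at the saddle points of the more downhill steps; this step is of the less downhill half. Beside two other classes computed alike, from the most downhill on, each with its median reaction energy and the median of how far the bonds have come at its saddle points: this step's own class, 205 steps: -75.4 kcal/mol, 18%; 251 steps of the kind a [2+2] cycloaddition of two ketenes to a 4-alkylidene beta-lactone (the diketene type): -30.8 kcal/mol, 33%; 71 steps of the kind a 1,3-dipolar cycloaddition of nitrous oxide to an alkene: +0.9 kcal/mol, 42%. On a next step of this step's class allow for 2 points to either side of the class's median: eight of ten or more of its steps lie within that; less far the more downhill that next step is. With the geometries unchanged, a better level, ωB97M-V/def2-TZVP, gives this step a reaction energy of -80.8 kcal/mol. At ωB97M-V/def2-TZVP the median reaction energy for this step's class would be about -83 kcal/mol in place of -75.4 kcal/mol. At ωB97M-V/def2-TZVP the median reaction energy for the 1,3-dipolar cycloaddition of nitrous oxide to an alkene would be about -5 kcal/mol in place of +0.9 kcal/mol, so over half of the steps counted for it are downhill, not uphill.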